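`C[Si](C)(C)[N:2]=[N+:7]=[N-:6].NC(=O)[CH:5]=[CH2:1]`

Let us start with the bonds. N2-C5 forms and N6-C1 forms, and these are the two new bonds that join the silyl azide `C[Si](C)(C)[N:2]=[N+:7]=[N-:6]` to acrylamide `NC(=O)[CH:5]=[CH2:1]`. N2 is the nitrogen that carries the trimethylsilyl group, N6 is the terminal nitrogen of the azide, and N7 is the central nitrogen that links them. On the alkene, C5 bears the amide group and C1 is the methylene end. C5-C1 drops to a single bond, and N2-N7 drops to a single bond as well. What we draw on the right of the board is `C[Si](C)(C)[N:2]1[N:7]=[N:6][CH2:1][C@H:5]1C(N)=O`, with the silyl group on N2 next to the carbon that holds the amide.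

At the saddle point the reacting atoms N2, N7, N6, C1 and C5 form a ring of five atoms, and the amide carbonyl group is s-trans to the reacting C5-C1 double bond. The saddle point and the minima on both sides were optimised at B3LYP-D3(BJ)/def2-SVP; each further level is a single point on those structures.

Now we need an energy, and a convention comes with it: barriers are counted from the separated molecules; unless something else is named they are given in electronic energy, in the gas phase, at B3LYP-D3(BJ)/def2-SVP.

What do we want to know? How high is the barrier of this one step, and by how much does its value differ when we hand the same structures to another level? What is the share of the dispersion term in it?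

We take the dispersion term as our opening item, and the calculation finds that at B3LYP-D3(BJ)/def2-SVP, in electronic energy, the D3(BJ) dispersion term lowers the barrier, counted from the separated molecules, by 9.9 kcal/mol. Next we turn to the other level on our board, where set against B3LYP-D3(BJ)/def2-SVP, M06-2X/6-31G(d)//B3LYP-D3(BJ)/def2-SVP raises the barrier, counted from the separated molecules, by 2.7 kcal/mol, both in electronic energy in the gas phase.

With the shifts written down, we put the barriers themselves beside them: keeping the structures of the saddle point and of the minima on both sides as B3LYP-D3(BJ)/def2-SVP gave them, the barrier in electronic energy above the separated molecules in the gas phase is 11.9 kcal/mol at B3LYP-D3(BJ)/def2-SVP, 21.8 kcal/mol at B3LYP/def2-SVP and 14.6 kcal/mol at M06-2X/6-31G(d).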